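The forecaster thought of a chain of three nitrogens facing a carbon-carbon triple bond. This is the reaction as drawn: `COC(=O)[N-:9]/[N+:8](C)=[N:5]/C.c1csc([C:6]#[CH:2])c1>>COC(=O)[N:9]1[N:8](C)[N:5](C)[CH:2]=[C:6]1c1cccs1`. The step drawn here, read from left to right, is a 1,3-dipolar cycloaddition of an azimine to an alkyne. Partner A is `C/[N:5]=[N+:8](\C)[N-:9]C(=O)OC`, which bears N5, N8 and N9, and partner B is `[CH:2]#[C:6]c1cccs1`, which bears C2 and C6.

Start with what the drawing shows. N9 carries the ester group and the formal negative charge. N8 carries a methyl group and the formal positive charge, and N5 carries a methyl group too. C6 carries the thiophene ring, and C2 carries the hydrogen at the end of the alkyne. Two bonds form, N5-C2 and N9-C6, while N5-N8 drops to a single bond and C2-C6 drops from a triple to a double bond. The product as drawn holds a five-membered ring.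

The forecaster reasoned that the ester group would spread the negative charge on N9 and leave that end a weakened attacker. It expected N9 to have to reach the internal carbon C6, next to the thiophene ring. The forecaster expected N5 to keep its lone pair and to attack the terminal carbon C2, thought to be the end readiest to accept electrons. N5-C2 should therefore be the shorter of the two forming bonds at the transition state, and N9-C6 should be the longer one. On the energy, the forecaster reasoned that the azimine would be a less stabilised dipole than an azide and that its frontier orbitals would sit closer to those of the alkyne. The barrier was therefore expected to lie under that of an azide cycloaddition. The forecaster reasoned that the step would release energy and that its transition state would come early, with both forming bonds still long.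

Now for the structure itself. In the calculation, the saddle point carries a single imaginary frequency of 392i cm-1. The optimised geometry there has N5-C2 at 1.97 Å at the transition state. The forecast of 2.15 Å for N5-C2 was 0.18 Å too long. At the ester-bearing end, the same geometry has N9-C6 at 2.42 Å. The forecast of 2.35 Å for N9-C6 was 0.07 Å too short, which counts as a hit. For scale, the finished ring has N5-C2 at 1.39 Å at the product end of the path and N9-C6 at 1.45 Å.

Lengths are one measure, and a chemist also wants to see the bonding. Bond orders are Wiberg bond orders in the IAO basis and charges are IAO charges, at B3LYP-D3(BJ)/def2-SVP. On that measure the saddle point has N5-C2 with a bond order of 0.43 at the transition state and N9-C6 with a bond order of 0.18. The bonds inside the two partners appear as N5-N8 with a bond order of 1.32 and C2-C6 with a bond order of 2.38. N5-C2 stands at 37% of its change in bond order, and N9-C6 stands at 19% of its change in bond order. The two forming bonds have made 28% of their change in bond order on average. The blind forecast that the transition state would be early holds: the saddle point is early.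

The two ends can be compared directly. At the transition state, N5-C2 is further along than N9-C6. In the motion across the saddle point, of the stretching of the two forming bonds in the imaginary mode, N5-C2 makes up 85%. The calculation also assigns a synchronicity of 0.67 at the transition state. Along the path N5-C2 changes before N9-C6, and along the path the bonds change in one stage.

That leaves the energy, the number a synthetic chemist looks for. Energies are given in enthalpy at ωB97M-V/def2-TZVP//B3LYP-D3(BJ)/def2-SVP in the gas phase, unless something else is named, and a barrier is counted from the complex of the two partners. Each partner has to be bent out of its resting shape to reach the saddle point, and the electronic distortion energy of partner A at B3LYP-D3(BJ)/def2-SVP in the gas phase, 8.3 kcal/mol, and that of partner B, 8.7 kcal/mol, are about the same. The 8.3 kcal/mol of electronic energy to distort partner A, the 8.7 kcal/mol of electronic energy to distort partner B and the electronic interaction energy of -11.9 kcal/mol between them add up to the barrier of 5.1 kcal/mol in electronic energy above the separated molecules at B3LYP-D3(BJ)/def2-SVP in the gas phase. For the whole step, the calculation gives a reaction energy of -45.8 kcal/mol in enthalpy between the minima at the two ends of the path at ωB97M-V/def2-TZVP//B3LYP-D3(BJ)/def2-SVP in the gas phase. The climb itself comes out as a 21.5 kcal/mol barrier in enthalpy above the complex of the two partners at ωB97M-V/def2-TZVP//B3LYP-D3(BJ)/def2-SVP in the gas phase. The blind forecast of 14.0 kcal/mol for the barrier in enthalpy above the complex of the two partners at ωB97M-V/def2-TZVP//B3LYP-D3(BJ)/def2-SVP in the gas phase was 7.5 kcal/mol too low.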